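`[H]/N=C(N)\[C:3](C)=[CH:8]\[NH:6]N=C`

One bond has to be made in this step: N6-C3 forms. No bond is broken outright. In the reactant `[H]/N=C(N)\[C:3](C)=[CH:8]\[NH:6]N=C`, C3 carries a methyl group and the amidine carbon and is drawn with a double bond to C8, while C8 is bonded to N6, the nitrogen that bears one hydrogen and the nitrogen of the methylene imine end. Joining N6 to C3 links two atoms that are both already attached to C8, so a ring of three atoms closes in the product `[H]/N=C(/N)[C@:3]1(C)[CH-:8][N@@H+:6]1N=C`. In that drawing C3-C8 drops to a single bond, C8 bears a formal negative charge and N6, now with four bonds, a formal positive one. At the saddle point the reacting atoms N6, C3 and C8 form a ring of three atoms. The whole reaction is `[H]/N=C(N)\[C:3](C)=[CH:8]\[NH:6]N=C>>[H]/N=C(/N)[C@:3]1(C)[CH-:8][N@@H+:6]1N=C`.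

How high is the climb to this saddle point, and how does the number move when the level of theory is changed? A convention comes before any energy: what follows is electronic energy at B3LYP-D3(BJ)/def2-SVP in the gas phase wherever nothing else is named, with each barrier counted from the minimum at the reactant end of the path. The saddle point and the minima on both sides were optimised at B3LYP-D3(BJ)/def2-SVP, and every other level is a single point on those structures. For the geometry's own level the calculation gives a barrier in electronic energy above the minimum at the reactant end of the path at B3LYP-D3(BJ)/def2-SVP in the gas phase that comes to 80.2 kcal/mol. The product end of the path lies at a 74.4 kcal/mol reaction energy in electronic energy between the minima at the two ends of the path at B3LYP-D3(BJ)/def2-SVP in the gas phase.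

What happens with the same basis set when the level is exchanged? The calculation gives a barrier in electronic energy above the minimum at the reactant end of the path at B3LYP/def2-SVP//B3LYP-D3(BJ)/def2-SVP in the gas phase that comes to 81.4 kcal/mol. Set against the geometry's own level, going from B3LYP-D3(BJ)/def2-SVP to B3LYP/def2-SVP//B3LYP-D3(BJ)/def2-SVP, in electronic energy in the gas phase, raises the barrier, counted from the minimum at the reactant end of the path, by 1.2 kcal/mol. The corresponding value for the two ends of the path is a 75.9 kcal/mol reaction energy in electronic energy between the minima at the two ends of the path at B3LYP/def2-SVP//B3LYP-D3(BJ)/def2-SVP in the gas phase.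

Next come the two levels with the other basis set. One of them yields a barrier in electronic energy above the minimum at the reactant end of the path at M06-2X/def2-TZVP//B3LYP-D3(BJ)/def2-SVP in the gas phase that comes to 79.2 kcal/mol. It is accompanied by a 68.4 kcal/mol reaction energy in electronic energy between the minima at the two ends of the path at M06-2X/def2-TZVP//B3LYP-D3(BJ)/def2-SVP in the gas phase. The other yields a barrier in electronic energy above the minimum at the reactant end of the path at ωB97M-V/def2-TZVP//B3LYP-D3(BJ)/def2-SVP in the gas phase that comes to 77.6 kcal/mol. Beside it stands a 68.0 kcal/mol reaction energy in electronic energy between the minima at the two ends of the path at ωB97M-V/def2-TZVP//B3LYP-D3(BJ)/def2-SVP in the gas phase. As for the shift, going from B3LYP-D3(BJ)/def2-SVP to ωB97M-V/def2-TZVP//B3LYP-D3(BJ)/def2-SVP, in electronic energy in the gas phase, lowers the barrier, counted from the minimum at the reactant end of the path, by 2.6 kcal/mol.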